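`Cl[C:3](=[CH2:9])[CH:6]=[O:1].CCO[CH:2]=[CH2:4]>>CCO[C@H:2]1[CH2:9][C:3](Cl)=[CH:6][O:1][CH2:4]1`

`Br[C:3](=[CH2:9])[CH:6]=[O:1].CCO[CH:2]=[CH2:4]>>CCO[C@@H:2]1[CH2:9][C:3](Br)=[CH:6][O:1][CH2:4]1`

The pair shown is made of two reactions of a single class: each time, from left to right as drawn, a hetero-Diels-Alder reaction of a heterodiene with an alkene.

The chloro member carries a chlorine atom on C3 where the bromo member carries a bromine atom, and that is the one difference between the two drawings apart from the configuration drawn at C2 of the products, which is arbitrary, as each reaction gives both enantiomers. On the left-hand side of each stand two molecules: the heterodiene, a four-atom chain O1, C6, C3, C9 with double bonds C6-O1 and C9-C3, and ethyl vinyl ether, the alkene, with its double bond C2-C4 and the ethoxy group on C2. On the right-hand side stands one molecule, a six-membered ring running O1, C4, C2, C9, C3, C6. This ring has two bonds that the left-hand side lacks: C9-C2 forms and O1-C4 forms. C6-O1, C9-C3 and C2-C4 each drop to a single bond, and C3-C6 rises to a double bond. The halogen stands on C3 on both sides. C3 is an atom whose bonds change, through C9-C3 and C3-C6. C3 holds neither of the new bonds; it is next to C9, one end of C9-C2, and two bonds from O1, one end of O1-C4.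

Two reaction energies within 1.0 kcal/mol of each other are too close to call; otherwise the more negative one is named as the lower; the same structures, those optimised in the gas phase, are used in both media; the level B3LYP-D3(BJ)/def2-SVP and electronic energy are common to the four reaction energies; both reaction energies are defined alike: the difference between the separate, relaxed molecules of the two sides, with the left-hand side subtracted.

The chloro member has a reaction energy of -27.6 kcal/mol in the gas phase, the bromo member one of -28.0 kcal/mol: too close to call, the difference being 0.4 kcal/mol.

In a conductor-like polarizable continuum model of acetonitrile the reaction energy of the chloro member is -25.8 kcal/mol and that of the bromo member -24.4 kcal/mol; the chloro member's reaction energy is the lower of the two, by 1.4 kcal/mol.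

The difference, the bromo member's reaction energy less the chloro member's, is itself a reaction energy: that of a formal exchange, the bromo member's reaction run forwards and the chloro member's run backwards.

Putting the conductor-like model of acetonitrile in place of the gas phase shifts the chloro member's reaction energy by +1.8 kcal/mol and the bromo member's by +3.6 kcal/mol: the difference goes from -0.4 kcal/mol to +1.4 kcal/mol, a change of 1.8 kcal/mol.

Within the class (112 counted pairs from 141 reactions), this change of medium shifts a reaction energy by 2.4 kcal/mol and the difference within a pair by 0.6 kcal/mol, median sizes; in eight pairs out of ten the difference changes by at most 1.3 kcal/mol; ranking is possible in the gas phase for 76 pairs: in the conductor-like model of acetonitrile the ranking comes out the same in 73, opposite in none, too close to call in 3; the pairs counted for the class include this pair.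

If a further pair from the class is to be judged, the difference in the gas phase is kept as the estimate in the conductor-like model of acetonitrile, with 1.3 kcal/mol either way covering eight cases out of ten; the lower member stays the lower in 73 of 76 pairs that can be ranked; a difference changes by 0.6 kcal/mol in the median, a reaction energy on its own shifts by 2.4 kcal/mol: at least twice as much; the counts compare one setting with the other and give no verdict on the continuum model.

Held against that rule, this pair's difference changes by 1.8 kcal/mol, outside the rule's 1.3 kcal/mol; and a ranking is possible in the conductor-like model of acetonitrile (the chloro member lower) but not in the gas phase.

How often such an estimate holds was counted on some computed cases of the class; for further cases it may hold less often.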